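`CS[C:4](=[S:8])[O:6][C@H:1](C(F)(F)F)[CH2:3][N+](=O)[O-]`

The ring to keep in mind has six atoms: H3, C3, C1, O6, C4 and S8. Read round it, C3 is bonded to C1, C1 to O6, O6 to C4 and C4 to S8, while H3 is bonded to C3 on the left of the arrow and to S8 on the right.

The step as drawn is `CS[C:4](=[S:8])[O:6][C@H:1](C(F)(F)F)[CH2:3][N+](=O)[O-]>>CS[C:4]([SH:8])=[O:6].O=[N+]([O-])/[CH:3]=[CH:1]/C(F)(F)F`. As drawn, from left to right, this step is a Chugaev elimination.

On the left, C4 carries a methylthio group, a double bond to S8 and a single bond to O6. O6 links C4 to C1. C1 holds the trifluoromethyl group and one hydrogen, and it is bonded to C3. C3 holds the nitro group and two hydrogens, one of them H3. On the right there are two molecules. In one, C4 keeps the methylthio group and has a double bond to O6 and a single bond to S8, and S8 now holds the former H3. The other is an alkene, with C3 joined to C1 by a double bond, the nitro group on C3 and the trifluoromethyl group on C1.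

One bond forms and two break: H3-S8 forms, H3-C3 breaks, C1-O6 breaks. In the drawing, C3-C1 rises to a double bond, O6-C4 rises to a double bond and C4-S8 drops to a single bond. Two things stay open, and these notes ask them when the path gets there.

Note to self: what follows is electronic energy at B3LYP-D3(BJ)/def2-SVP in the gas phase, with each barrier counted from the minimum at the reactant end of the path, wherever nothing else is named. And bond orders are Wiberg bond orders in the IAO basis and charges are IAO charges.

The atoms to watch along the path are H3, S8, C1 and O6: 3% into the stretch of the path in which the bonds change, the electronic energy at B3LYP-D3(BJ)/def2-SVP in the gas phase stands at 8.3 kcal/mol above the minimum at the reactant end of the path; H3-S8 is 2.15 Å long (bond order 0.07), H3-C3 is 1.10 Å long (0.85), C1-O6 is 1.47 Å long (0.90).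

Where does the transition state lie? The transition state comes at 49% of the stretch of the path in which the bonds change. What do H3-S8, H3-C3 and C1-O6 look like at that point? 49% into the stretch of the path in which the bonds change, the electronic energy at B3LYP-D3(BJ)/def2-SVP in the gas phase stands at 31.7 kcal/mol above the minimum at the reactant end of the path; H3-S8 is 1.57 Å long (bond order 0.56), H3-C3 is 1.45 Å long (0.36), C1-O6 is 1.82 Å long (0.47).

The climb to this saddle point comes out as a barrier of 31.7 kcal/mol above the minimum at the reactant end of the path, in electronic energy at B3LYP-D3(BJ)/def2-SVP in the gas phase. Beside it goes a barrier of 36.2 kcal/mol above the minimum at the reactant end of the path, in electronic energy at ωB97M-V/def2-TZVP//B3LYP-D3(BJ)/def2-SVP in the gas phase.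

Early, central or late? Early or late is judged here by the bond orders: on average the three forming and breaking bonds have come 56% of their way at the transition state (early under 40%, late over 60%), which makes it central; the place on the way, in per cent of the stretch, is a second measure.

Do the bonds change together or one after the other? Along the path H3-S8 and C1-O6 change together, and along the path H3-C3 and C1-O6 change together. For H3 itself, H3-C3 and H3-S8 are about equally far along at the transition state. Bond by bond, H3-S8 has made half of its change by 47% of the stretch of the path in which the bonds change, H3-C3 has made half of its change by 46% of that stretch, and C1-O6 has made half of its change by 50% of that stretch. The path runs in one stage.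

Now the pairs H3 and C3, C1 and O6: 96% into the stretch of the path in which the bonds change, the electronic energy at B3LYP-D3(BJ)/def2-SVP in the gas phase stands at 16.3 kcal/mol above the minimum at the reactant end of the path; H3-S8 is 1.35 Å long (bond order 0.94), H3-C3 is 2.10 Å long (0.03), C1-O6 is 2.16 Å long (0.11).

The point at 96% of that stretch is not the path's end: its energy stands 15.6 kcal/mol above the minimum at the product end of the path. The step comes with a reaction energy that comes to 0.7 kcal/mol between the minima at the two ends of the path, in electronic energy at B3LYP-D3(BJ)/def2-SVP in the gas phase.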